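`[Ni:4]([Br:6])([C@@H:1](C(OC)=O)[CH2:3]c1c(Cc2c(=O)ccn(Cc3ccccc3)c2C)c(ccc1)Cl)<-[P:2](C(C)(C)C)(C(C)(C)C)C(C)(C)C`

You asked what moves in this step, and the answer begins with what stays put: the methyl ester on C1, and on C3 the aryl ring with its chlorine and its methylene arm to a benzyl-bearing pyridinone ring. Here is the step, start to end: `[Ni:4]([Br:6])([C@@H:1](C(OC)=O)[CH2:3]c1c(Cc2c(=O)ccn(Cc3ccccc3)c2C)c(ccc1)Cl)<-[P:2](C(C)(C)C)(C(C)(C)C)C(C)(C)C>>[NiH:4]<-1(<-[P:2](C(C)(C)C)(C(C)(C)C)C(C)(C)C)([Br:6])<-[CH:3](c2cccc(c2Cc2c(n(Cc3ccccc3)ccc2=O)C)Cl)=[CH:1]1C(OC)=O`. What happens here is a beta-hydride elimination at nickel. Arrows mark atoms through which ligands lend electrons to the metal, and neighbouring carbons with arrows are held side-on as one unit. OrbMol v2 (a neural network potential) gave both energies and geometries. Read the start first: Ni4 holds C1 by a single bond, and C3 next door carries the aryl ring and H3. In the starting complex Ni4 bears tri-tert-butylphosphine and bromide. As drawn, Ni4-H3 forms, and C3-H3 breaks. At the end, C1-C3 is an alkene sitting side-on on the metal. This is one step of the cycle, from a complex taken as formed. Does H3 reach the metal before the step begins? At the start H3 and C3 are held by Ni4 in an agostic contact that is not drawn. Which groups face each other across the metal? At the start C1 stands across Ni4 from P2, at the end the former H3 from Br6, and no rearranged form was examined. How do the ester and the aryl ring lie on the alkene? At the end the two groups on the bound alkene stand on opposite sides of the double bond. And what about the electrons on the metal? All three points were computed with paired spins, as a singlet. OrbMol v2 aims to copy ωB97M-V/def2-TZVPD. Now let the lengths tell the shape, beginning with the atoms around the travelling hydrogen. At the outset C3-H3 is 1.15 Å, and Ni4-C3 is 2.30 Å at the outset. Ni4-H3 measures 1.43 Å at the top, against 1.85 Å at the outset and 1.41 Å at the finish. The saddle-point length of C3-H3 is left out, as the method fixes it less well. Turn next to the carbon pair. Ni4-C1 runs from 1.91 Å at the outset to 2.03 Å at the top. C1-C3 is 1.39 Å at the top, against 1.50 Å at the outset and 1.36 Å at the finish. Last come the ligands that stay on the metal. At the outset Ni4-P2 is 2.34 Å, at the top 2.27 Å, at the finish 2.19 Å, and Ni4-Br6 is 2.31 Å at the outset, 2.36 Å at the top and 2.39 Å at the finish. Then the energies. Barriers start from the first minimum, as gas-phase electronic energy; a small network trained on similar steps at ωB97M-V/def2-TZVPD corrected the electronic energies. The climb to the top costs an 8.5 kcal/mol barrier. One starting conformer underlies the barrier. Counted from the start, the final form is 4.3 kcal/mol higher. The alkene hydride complex then faces a barrier of 4.2 kcal/mol for the way back. The electronic energies include no zero-point energy, while a hydrogen moves in this step.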